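Read from the drawing, `COC(OC)S[C:8]([O:2][CH2:4][CH:5]=[CH2:9])=[S:1]>>COC(OC)S[C:8](=[O:2])[S:1][CH2:9][CH:5]=[CH2:4]` places a thiocarbonyl carbon, C8, at the centre of the reactant: C8 is doubly bonded to S1, singly bonded to O2, and singly bonded to a further sulfur atom, which carries a dimethoxymethyl group. O2 joins C8 to an allyl chain that runs C4, C5, C9. C4 is a methylene carbon on the oxygen, C5 a methine carbon, and C9 a terminal methylene doubly bonded to C5; hydrogen is the sole substituent on these three carbons outside the chain. The atoms S1, C8, O2, C4, C5 and C9 make up the reacting ring of six atoms. In the one step drawn, S1-C9 forms and O2-C4 breaks, moving the allyl group from oxygen to sulfur with its ends exchanged. C8-O2 rises to a double bond, making C8 a carbonyl carbon in the product, and S1-C8 drops to a single bond. C5-C9 drops to a single bond and C4-C5 rises to a double bond, leaving C4 as the new terminal methylene.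

This reaction's class has a card (a summary in numbers, counted over reactions of one class), which rests on 33 reactions of our own computing; each is, as drawn, a [3,3] rearrangement of an O-allylic thiono compound to the S-allylic thiolo compound, drawn as one step; all of them start from an O-allyl xanthate whose allyl part bears no group; of each the card counts the path that passes through a boat-shaped saddle point. At ωB97M-V/def2-TZVP//B3LYP-D3(BJ)/def2-SVP in the gas phase, all energies are electronic; a barrier counts from the minimum at the reactant end of the path. The card's barriers: median 30.0 kcal/mol; eight in ten from 27.8 kcal/mol to 31.2 kcal/mol. As an estimate for a member left out, the median of the others has a mean absolute error of 1.2 kcal/mol; for 85% of the members it lies within two kcal/mol. Estimated from the other members alone, this reaction's barrier is 29.7 kcal/mol. 30.8 kcal/mol is the barrier from this reaction's own calculation. Against the card's middle eight tenths this barrier lies inside the span. At 1.1 kcal/mol too low, the estimate's miss is about as large as the card's mean error of 1.2 kcal/mol. At the saddle point, S1-C9: between 2.58 Å and 2.69 Å in eight of ten of the card's reactions, 2.61 Å by the card's estimate, 2.60 Å in the calculation; O2-C4: between 1.90 Å and 1.93 Å in eight of ten of the card's reactions, 1.90 Å by the card's estimate, 1.93 Å in the calculation.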